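`CN(C)C(=O)[C:6]1=[C:9](C)[O:8][C:10](=[O:4])[C:2]1=[O:5]`

A methyl group sits on C9 and a dimethylamide group on C6, and these two carbons share the double bond of the ring in the reaction as drawn: `CN(C)C(=O)[C:6]1=[C:9](C)[O:8][C:10](=[O:4])[C:2]1=[O:5]>>CN(C)C(=O)[C:6]([C:9](C)=[O:8])=[C:2]=[O:5].[C-:10]#[O+:4]`. The step drawn here, read from left to right, is a loss of carbon monoxide from a furan-2,3-dione to an alpha-oxoketene. The reactant `C[C:9]1=[C:6](C(=O)N(C)C)[C:2](=[O:5])[C:10](=[O:4])[O:8]1` is a five-membered ring of four carbons and one oxygen. O8 links C9 to C10, C10 carries the carbonyl oxygen O4, and its neighbour C2 carries the carbonyl oxygen O5 and closes the ring on C6. On the product side stand two molecules. The open-chain one, `C[C:9](=[O:8])[C:6](=[C:2]=[O:5])C(=O)N(C)C`, has C6 at its centre with three partners: the dimethylamide group, an acetyl group made of C9, its methyl group and O8, and the ketene unit of C2 and O5, double-bonded to C6. The other, `[C-:10]#[O+:4]`, is carbon monoxide, made of C10 and O4 alone. Two bonds break, O8-C10 and C10-C2, and both belong to C10, which leaves the ring with O4. No pair of atoms is joined on the product side that was unbonded in the reactant. O8-C9 rises to a double bond, C2-C6 rises to a double bond, and C6-C9 drops to a single bond. C10-O4, a double bond in the ring, is drawn as a triple bond, with a formal negative charge on C10 and a formal positive charge on O4.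

By reaction energy is meant the difference between the separate, relaxed molecules of the two sides; one set of geometries, optimised at B3LYP-D3(BJ)/def2-SVP, serves both levels; electronic energies in the gas phase are used throughout. The reaction energy of this step is 23.8 kcal/mol at B3LYP-D3(BJ)/def2-SVP, 16.3 kcal/mol at ωB97M-V/def2-TZVP: the reaction energy shifts by -7.5 kcal/mol. Within the class, over 350 counted steps, the shift has its median at -8.0 kcal/mol; -8.7 kcal/mol to -6.3 kcal/mol holds eight of ten; this step, one of those counted, lies inside that span. For a further step in this class, take 8.0 kcal/mol off its reaction energy at B3LYP-D3(BJ)/def2-SVP to estimate the one at ωB97M-V/def2-TZVP, give or take 1.7 kcal/mol, that span's farthest reach from its median; such a margin covers the move from one level to the other and says nothing of the error left at the second. On this step: 23.8 kcal/mol less 8.0 kcal/mol gives 15.8 kcal/mol; the calculation at ωB97M-V/def2-TZVP has 16.3 kcal/mol; 0.5 kcal/mol apart, inside the margin.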